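The forecaster could see the two drawn molecules, the bonds that change, the level and the medium; it could see no energy, no length and no bond order from the calculation. The reaction is `C[CH:10]=[CH2:7].FC(F)(F)[C:1](=[O:5])[O:8][OH:4]>>C[C@@H:10]1[CH2:7][O:4]1.FC(F)(F)[C:1]([OH:5])=[O:8]`. In what follows, partner A is `[CH2:7]=[CH:10]C`, which bears C7 and C10, and partner B is `[O:5]=[C:1]([O:8][OH:4])C(F)(F)F`, which bears C1, H4, O4, O5 and O8. As drawn, O4 is the outer oxygen of the peroxide unit and carries H4. O8 joins O4 to the carbonyl carbon C1, and C1 bears the trifluoromethyl group and the carbonyl oxygen O5. In the alkene, C10 carries the methyl group and C7 is the methylene end. C7-O4 forms and C10-O4 forms, so a three-membered ring closes in the product. H4-O5 forms, O4-H4 breaks and O4-O8 breaks, which leaves the acid with its hydrogen on the former carbonyl oxygen.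

The forecaster reasoned that the trifluoromethyl group would pull electron density away from the peroxide unit, that this would make the transferred oxygen a stronger electrophile, and that it would steady the charge growing on the two acid oxygens. It judged that the methyl-bearing alkene should be a nucleophile of middling strength. The barrier was therefore expected to lie below that of an unsubstituted peracid. For the geometry, the forecaster pictured both new bonds to carbon as still long at the saddle point. It thought that bonding to the substituted carbon would trail that to the methylene end, since positive charge would be steadied there. The hydrogen was expected to stay close to its original oxygen, with its bond stretched beyond the normal length, and the transfer was expected to finish beyond the saddle point. The forecaster concluded that the transition state should be early, since it pictured long bonds to carbon, an unmoved hydrogen and a peroxide bond only partly broken.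

The geometry of the saddle point comes next. The optimised structure has a single imaginary frequency of 396i cm-1, and in it C7-O4 at the transition state, 2.13 Å, and C10-O4, 2.13 Å, are about the same. On the bond to the substituted carbon, the blind forecast of 2.10 Å for C10-O4 at the transition state is 0.03 Å shorter than the calculated value and counts as a hit. The peroxide bond appears with O4-O8 measuring 1.43 Å at the reactant end of the path and O4-O8 measuring 1.80 Å at the transition state. For the hydrogen, H4-O5 at the transition state, 1.72 Å, is longer than O4-H4, 1.00 Å. The blind forecast of 1.05 Å for O4-H4 at the transition state is 0.05 Å longer than the calculated value and counts as a hit.

How far each bond has come is a question of bond orders, and here charges are IAO charges and bond orders are Wiberg bond orders in the IAO basis, at B3LYP-D3(BJ)/def2-SVP. Among the bonds to carbon, C7-O4 stands at 30% of its change in bond order at the transition state, and C10-O4 stands at 27% of its change in bond order. In the peroxide unit, O4-O8 stands at 44% of its change in bond order. For the hydrogen transfer, H4-O5 stands at 12% of its change in bond order, and O4-H4 stands at 5% of its change in bond order. Over all five, the several forming and breaking bonds have made 24% of their change in bond order on average. As to the position of the saddle point, the blind forecast that the transition state would be early holds: this is an early transition state.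

The sequence can be followed too: along the path C7-O4 and C10-O4 change together, and along the path O4-H4 lags behind O4-O8. Electron density moves between the molecules as well, and partner A has given up 0.33 e of charge at the transition state.

The energies remain. For these, what follows is electronic energy at B3LYP-D3(BJ)/def2-TZVP on geometries from B3LYP-D3(BJ)/def2-SVP in the gas phase wherever nothing else is named, with each barrier counted from the separated molecules. The cost of reshaping the molecules is uneven: the electronic distortion energy of partner B at B3LYP-D3(BJ)/def2-SVP in the gas phase, 23.5 kcal/mol, is larger than that of partner A, 0.9 kcal/mol. Against this stands an electronic interaction energy of -17.1 kcal/mol between the two distorted partners at the transition state at B3LYP-D3(BJ)/def2-SVP in the gas phase. Across the functionals, on the geometries optimised at B3LYP-D3(BJ)/def2-SVP, the saddle point's and those of the minima on both sides, the barrier in electronic energy above the separated molecules in the gas phase comes to 7.3 kcal/mol at B3LYP-D3(BJ)/def2-SVP, 18.6 kcal/mol at M06-2X/6-311+G(d,p), 11.4 kcal/mol at PBE0-D3(BJ)/def2-TZVP, 13.9 kcal/mol at ωB97X-D/6-311+G(d,p) and 7.7 kcal/mol at B3LYP-D3(BJ)/def2-TZVP. With regard to the height of the barrier, the blind forecast of 12.0 kcal/mol for the barrier in electronic energy above the separated molecules at B3LYP-D3(BJ)/def2-TZVP//B3LYP-D3(BJ)/def2-SVP in the gas phase lies 4.3 kcal/mol over the calculated value.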